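The bonds to look for in `COc1ccc([C:11]2=[CH:9][C@@H:2]3[CH:10]=[CH:4][C@H:6]2[C:5](=O)[O:1]3)cc1>>O=[C:5]=[O:1].COc1ccc(-[c:11]2[cH:6][cH:4][cH:10][cH:2][cH:9]2)cc1` are C6-C5 and C2-O1: are they made or broken? As drawn, from left to right, this step is a retro-Diels-Alder loss of carbon dioxide from the bicyclic adduct of a 2-pyrone and an alkyne. What is the reactant? It is one molecule, `COc1ccc([C:11]2=[CH:9][C@@H:2]3[CH:10]=[CH:4][C@H:6]2[C:5](=O)[O:1]3)cc1`, built on a six-membered carbon ring: C2, C9, C11, C6, C4, C10 and back to C2. Two double bonds stand in that ring, one between C11 and C9 and one between C4 and C10. C2 and C6 are the two saturated ring atoms, they lie across the ring from each other, and each bears one hydrogen. A lactone bridge spans them: C6 bears the carbonyl carbon C5, C5 bears a carbonyl oxygen and the ring oxygen O1, and O1 is joined to C2. What sits next to the reacting atoms? C6 has C11 as a ring neighbour, and C11 carries a phenyl ring with a methoxy group in the para position; C2 has C9 and C10, each with one hydrogen. Now the change: C6-C5 breaks and C2-O1 breaks, and neither of the two is made. What comes out? The bridge leaves as `O=[C:5]=[O:1]`, where O1-C5 rises to a double bond and C5 bears just its two oxygens. The carbon ring is now a benzene ring, `COc1ccc(-[c:11]2[cH:6][cH:4][cH:10][cH:2][cH:9]2)cc1`, in which C2 and C6 each bear one hydrogen and C11 bears the methoxyphenyl group. Counted from the reactant at its lowest located minimum: electronic energies, gas phase, geometries from B3LYP-D3(BJ)/def2-SVP throughout. Between B3LYP/def2-SVP and B3LYP-D3(BJ)/def2-SVP this step's barrier moves by -0.7 kcal/mol: from 13.6 kcal/mol to 12.9 kcal/mol. That move has a median of -0.4 kcal/mol in its class (357 steps computed alike) and runs from -0.7 kcal/mol to -0.1 kcal/mol in eight of ten: this step lies at the lower edge of that span. Take the barrier at B3LYP/def2-SVP of a next step computed alike and add the median of its class; the barrier at B3LYP-D3(BJ)/def2-SVP should lie within 0.3 kcal/mol of that: eight of ten or more of the counted steps lay inside. Left as it stands, this step's 13.6 kcal/mol at B3LYP/def2-SVP lies 0.7 kcal/mol from its barrier at B3LYP-D3(BJ)/def2-SVP; adding the median gives 13.2 kcal/mol and leaves 0.3 kcal/mol: within the allowance. The 357 steps counted include this step.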